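Beside the reacting atoms the drawing shows a benzene ring with a nitro group on one partner, and a methyl group and a bromine atom on the other: `O=[N+]([O-])c1ccc([N:1]=[N+:2]=[N-:6])cc1.C[C:7]#[C:5]Br>>C[c:7]1[n:1](-c2ccc([N+](=O)[O-])cc2)[n:2][n:6][c:5]1Br`.

As drawn, from left to right, this step is a 1,3-dipolar cycloaddition of an azide to an alkyne.

In the azide, N1 is bonded to a carbon of the benzene ring, whose nitro group stands para to it; N2 is the middle atom of the chain and carries the formal positive charge; N6 is the terminal atom, with the formal negative charge, and is bonded to N2 alone. In the alkyne, C7 and C5 are the two carbons of the triple bond: C7 bears the methyl group, C5 the bromine atom, and neither bears a hydrogen. Two bonds form, both between the two molecules. N1-C7 joins the aryl-bearing nitrogen to the methyl-bearing carbon, and N6-C5 joins the terminal nitrogen to the bromine-bearing carbon. The product is a triazole, a five-membered ring of N1, N2, N6, C5 and C7, with the aryl group on N1 and the methyl group and bromine atom on its two carbons. N2-N6, drawn double in the azide, and C7-C5, drawn triple in the alkyne, are ring bonds in the product.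

One level throughout, B3LYP-D3(BJ)/def2-SVP, gas phase, geometries and harmonic frequencies included; in this class two molecules meet at the saddle point; each barrier is taken from the separated molecules. To the electronic barrier is added the change in zero-point energy, the energy that a molecule's vibrations keep even at absolute zero. This step has an electronic barrier of 16.0 kcal/mol; with zero-point energy it stands at 16.5 kcal/mol: a correction of +0.5 kcal/mol. Over 177 counted steps of the class: a median correction of +0.7 kcal/mol, +0.5 kcal/mol to +0.9 kcal/mol for four in five; this step's correction lies at the lower end of that range. To estimate a further step of this class, add 0.7 kcal/mol to its electronic barrier and expect to be within 0.2 kcal/mol, as for at least four in five counted steps. This step's own sum, 16.7 kcal/mol, misses the computed 16.5 kcal/mol by 0.2 kcal/mol: inside the margin.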